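Every bond on the board stands on both sides of the step, every ring stays whole, and each amide nitrogen keeps the same substituents; all that moves is the seat those substituents take relative to the carbonyl oxygen. We draw `[c:8]1(cccc([c:6]1[C:4]([N:1]([CH3:5])[c:7]1c(cc(-c2n(nc(NC(=O)C)c2)C(C)C)c[cH:3]1)N1C[C@@H]2C[C@@H]2C1)=[O:2])Cl)F`, molecule A, and beside it `c1c[c:9](ccc1)[N:10]([CH3:12])[C:14](=[O:11])[c:13]1nn(-c2c(Cl)cc(Cl)cc2)c(c1C)-c1ccc(Br)cc1`, molecule B. Each shows a turn around the carbon-nitrogen bond of an N-aryl amide. At the moving part the pattern repeats: N1 holds methyl C5, ring carbon C7 and carbonyl carbon C4, while N10 holds methyl C12, ring carbon C9 and carbonyl carbon C14. The energies and structures stem from a neural network potential named OrbMol v2. Now we read the differences at that same spot. C4 carries C6 of a benzene ring with chlorine on one neighbouring ring carbon and fluorine on the other, at C8, whereas C14 carries C13 of a pyrazole ring, flanked by a ring nitrogen and a carbon bearing a methyl. On the nitrogen side, C7 sits in a benzene ring with a pyrrolidine nitrogen on one neighbouring carbon, the pyrrolidine fused to a cyclopropane, whereas C9 belongs to a phenyl ring with hydrogens on both neighbouring carbons.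

We take molecule A first, pinning the carbonyl oxygen to the board and tracking which group faces it. C5 and C7 of molecule A trade places: C5 is on the side of O2 in the first minimum, C7 in the second minimum. The torsion O2-C4-N1-C5 of molecule A moves from about -5° through 70° in the transition structure to about 180°. The torsion O2-C4-N1-C7 of molecule A goes from about -175° in the first minimum to -61° at the saddle point and to about 5° in the second minimum. Now we look along the axis itself. C4-N1 of molecule A goes from 1.36 Å in the first minimum to 1.44 Å at the saddle and to 1.36 Å in the second minimum. The angle sum at N1 of molecule A is 359° in the first minimum, about 340° at the saddle and 359° in the second minimum. At the saddle point both groups on N1 of molecule A lean toward O2, one on each face of the carbonyl plane. Next come the rings at either end of the amide. At the transition state the departure from flat about C7-N1 of molecule A comes to about 65°; it is about 80° in the first minimum and about 70° in the second minimum. The departure from flat about C4-C6 of molecule A moves from about 80° through about 75° at the transition state to about 80°.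

We walk through molecule B in the same order. In the first minimum C12 of molecule B stands on the side of O11, and in the second minimum C9 does. C14-N10 of molecule B moves from 1.37 Å through 1.43 Å in the transition state to 1.37 Å. C13-C14 of molecule B turns as well on the way, and a turn about N10-C9 of molecule B comes with the motion. OrbMol v2 stands in for ωB97M-V/def2-TZVPD. Now we turn from shapes to energies. Values are gas-phase electronic energy, measured from the starting minimum. The step of molecule A ends 3.2 kcal/mol above its start, and the second minimum of molecule B sits 4.5 kcal/mol above the first. The board also holds a barrier of 17.9 kcal/mol for the way back of molecule A. We write a 21.1 kcal/mol barrier for molecule A beside a barrier of 14.5 kcal/mol for molecule B. One starting conformer of each molecule was followed. How far apart do the tops stand? From molecule B to molecule A the barrier goes up by 6.6 kcal/mol. That gap belongs to the paths we drew. Each molecule has one computed saddle point here, and more may exist. We look again at the whole of each drawing, out to the bromine of B and the acetamide of A. These molecules differ in more than the groups beside the axis.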